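Study notes, one step. The forecaster could see the structures, the bonds that change, the level and the medium. It could see no energy, no length and no bond order from the calculation.

The step as drawn: `[BH3-:5][NH3+:1].Fc1cccc(C[CH:4]=[O:7])c1>>[BH2:5][NH2:1].Fc1cccc(C[CH2:4][OH:7])c1`

As drawn, from left to right, this step is a transfer of two hydrogens from an amine borane to a carbonyl group.

Partner A is `[BH3-:5][NH3+:1]`, which bears N1, H1, B5 and H5, and partner B is `[O:7]=[CH:4]Cc1cccc(F)c1`, which bears C4 and O7.

Reading the drawing first. Partner A has three hydrogens on boron and three on nitrogen, and the two that move are called H5 on B5 and H1 on N1. Boron and nitrogen carry opposite formal charges there, and those charges are gone in the drawn product. Partner B is an aldehyde: C4 carries one hydrogen, a double bond to O7, and a methylene group leading to a benzene ring with fluorine meta to that methylene. H1-O7 and H5-C4 are the two bonds that form. H1-N1 and B5-H5 are the two that break. C4-O7 drops to a single bond. Boron and nitrogen each lose one hydrogen and stay joined.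

Now the forecast. The forecaster reasoned that H5 would move to C4 as a hydride while H1 would move to O7 as a proton, all in one cyclic motion. It reasoned that the hydride transfer would be the more demanding event. It argued that boron-hydrogen bonds would be weaker and more polarisable than nitrogen-hydrogen bonds, so B5-H5 should be stretched further than H1-N1 at the saddle point. The forecaster concluded that this asymmetry would still leave the transition state central. The forecaster argued that a cyclic arrangement would avoid charge separation, and that the entropic cost would already be paid in forming the complex. The forecaster inferred one figure for the barrier, and it inferred one figure each for B5-H5 and H1-N1.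

Now the calculation.

What follows is free energy (low modes after Grimme, 1 M) at ωB97M-V/def2-TZVP on geometries from B3LYP-D3(BJ)/def2-SVP in the gas phase wherever nothing else is named, with each barrier counted from the complex of the two partners.

In the calculation, keeping the structures of the saddle point and of the minima on both sides as B3LYP-D3(BJ)/def2-SVP gave them, the barrier in free energy (low modes after Grimme, 1 M) above the complex of the two partners in the gas phase is 9.6 kcal/mol at B3LYP-D3(BJ)/def2-SVP, 12.2 kcal/mol at B3LYP-D3(BJ)/6-31G(d), 11.3 kcal/mol at M06-2X/6-311+G(d,p), 11.5 kcal/mol at M06-2X/def2-TZVP and 13.8 kcal/mol at ωB97M-V/def2-TZVP.

On the height of the step, the blind forecast of 22.0 kcal/mol for the barrier in free energy (low modes after Grimme, 1 M) above the complex of the two partners at ωB97M-V/def2-TZVP//B3LYP-D3(BJ)/def2-SVP in the gas phase was 8.2 kcal/mol too high.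

Over the step as a whole, the calculation has a reaction energy of -18.1 kcal/mol in free energy (low modes after Grimme, 1 M) between the minima at the two ends of the path at ωB97M-V/def2-TZVP//B3LYP-D3(BJ)/def2-SVP in the gas phase.

Lengths next, one bond at a time, beginning on the nitrogen side. The optimised path has H1-N1 measuring 1.03 Å at the reactant end of the path and H1-N1 measuring 1.15 Å at the transition state.

The forecast of 1.15 Å for H1-N1 was exactly right, which counts as a hit.

Over to boron, where the path has B5-H5 measuring 1.23 Å at the reactant end of the path and B5-H5 measuring 1.38 Å at the transition state.

The forecast of 1.35 Å for B5-H5 was 0.03 Å too short, which counts as a hit.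

The two receiving atoms deserve a line each. O7 takes up H1 with H1-O7 measuring 1.37 Å and H1-O7 measuring 0.97 Å at the product end of the path. C4 takes up H5 with H5-C4 measuring 1.38 Å at the transition state and H5-C4 measuring 1.11 Å at the product end of the path.

Before going on to electrons, one convention: bond orders are Wiberg bond orders in the IAO basis and charges are IAO charges, at B3LYP-D3(BJ)/def2-SVP.

How much charge crosses between the partners? Partner A has given up 0.28 e of charge at the transition state, and partner B has taken up 0.28 e of charge at the transition state. Atom by atom, O7 has a charge of -0.39 e on O7 at the reactant end of the path and then a charge of -0.55 e on O7 at the transition state. Its neighbour C4 has a charge of 0.29 e on C4 at the reactant end of the path and then a charge of 0.18 e on C4 at the transition state. On the other partner, B5 has a charge of -0.35 e on B5 at the reactant end of the path and then a charge of -0.16 e on B5 at the transition state, while H5 has a charge of -0.07 e on H5 at the reactant end of the path and then a charge of 0.04 e on H5 at the transition state.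

Two orbital pairings can connect the partners, and the gap from the HOMO of partner B to the LUMO of partner A at B3LYP-D3(BJ)/def2-SVP, 6.9 eV, is larger than the gap from the HOMO of partner A to the LUMO of partner B at B3LYP-D3(BJ)/def2-SVP, 6.5 eV.

As for what it costs to deform each partner, the electronic distortion energy of partner A at B3LYP-D3(BJ)/def2-SVP in the gas phase, 20.1 kcal/mol, is larger than that of partner B, 15.0 kcal/mol. Then there is an electronic interaction energy of -40.6 kcal/mol between the two distorted partners at the transition state at B3LYP-D3(BJ)/def2-SVP in the gas phase.

How far has each bond come? H1-N1 stands at 30% of its change in bond order at the transition state, and H1-O7 stands at 30% of its change in bond order. Around H5, B5-H5 stands at 48% of its change in bond order, and H5-C4 stands at 46% of its change in bond order. In raw numbers, the bond order of B5-H5 at the transition state, 0.50, is smaller than that of H1-N1, 0.61. For the pair that is forming, the bond order of H5-C4 at the transition state, 0.43, is larger than that of H1-O7, 0.29. Between the heavy atoms the calculation has a C4-O7 bond order of 1.38 at the transition state and a B5-N1 bond order of 0.92.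

Along the path the bonds change in one stage.

On average the four forming and breaking bonds stand at 39% of their change in bond order at the transition state.

The blind forecast that the transition state would be central does not hold: the transition state is early.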